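The forecaster could see the structures, the bonds that change, the level, the medium and the question. It could see no number of the calculation. My notes start where it started, with the drawing: `C=C/[CH:8]=[N+:2](/C)[CH2-:5].COCC[C:4]#[CH:3]>>C=C[C@H:8]1[N:2](C)[CH2:5][CH:3]=[C:4]1CCOC`.

The step drawn here, read from left to right, is a 1,3-dipolar cycloaddition of an azomethine ylide to an alkyne.

Partner A is `C=C/[CH:8]=[N+:2](\[CH2-:5])C`, which bears N2, C5 and C8, and partner B is `[CH:3]#[C:4]CCOC`, which bears C3 and C4.

Reading the drawing: N2 carries the methyl group and the formal positive charge, and it stands between C8 and C5. C8 carries a vinyl group. C5 is a bare methylene with the formal negative charge. In the other molecule C3 is the terminal alkyne carbon, and C4 carries the methoxyethyl chain. Two bonds form, C8-C4 and C5-C3, and a ring of five atoms closes. C8-N2 drops to a single bond, and C3 and C4 end up joined by a double bond inside the ring.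

Now the forecaster's line of thought. The forecaster reasoned that partner A carried no stabilizing acceptor and that it would be a high-lying, electron-rich dipole. It expected the chain on partner B to be too remote from the triple bond to polarize it much. The main interaction should then be donation from partner A into partner B. The forecaster thought the vinyl conjugation would narrow the frontier gap, and it guessed a figure for the barrier from that pairing.

Next, the two forming bonds. The forecaster reasoned that the bare methylene C5 would hold the largest charge and that C5-C3 would be the shorter forming bond. The vinyl group on C8 should delocalize the charge there and the chain on C4 should get in the way, so that C8-C4 was expected to be the longer bond. Last, the look of the transition state. The forecaster reasoned that trading two weak pi bonds for two sigma bonds would release a great deal of energy. It concluded that the transition state should resemble the reactants and should be early, with both distances well beyond normal single-bond lengths.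

Now the calculation. The setting, unless another is named: electronic energy, ωB97M-V/def2-TZVP//B3LYP-D3(BJ)/def2-SVP, the gas phase, with a barrier measured from the separated molecules.

Start with the frontier orbitals of the separate molecules. Partner A has the HOMO of partner A at -4.2 eV at B3LYP-D3(BJ)/def2-SVP and the LUMO of partner A at -0.9 eV at B3LYP-D3(BJ)/def2-SVP. Partner B has the HOMO of partner B at -6.8 eV at B3LYP-D3(BJ)/def2-SVP and the LUMO of partner B at 0.9 eV at B3LYP-D3(BJ)/def2-SVP. The gap from the HOMO of partner B to the LUMO of partner A at B3LYP-D3(BJ)/def2-SVP, 5.9 eV, is larger than the gap from the HOMO of partner A to the LUMO of partner B at B3LYP-D3(BJ)/def2-SVP, 5.1 eV.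

On to the saddle point, which has a single imaginary frequency of 317i cm-1, and the path has a single stage. For the climb to it, the calculation arrives at a barrier that comes to 3.0 kcal/mol above the separated molecules, in electronic energy at ωB97M-V/def2-TZVP//B3LYP-D3(BJ)/def2-SVP in the gas phase. The blind forecast of 13.0 kcal/mol for the barrier in electronic energy above the separated molecules at ωB97M-V/def2-TZVP//B3LYP-D3(BJ)/def2-SVP in the gas phase lies 10.0 kcal/mol over the calculated value.

For the step as a whole, the two sides are separated by a reaction energy of -81.1 kcal/mol between the separate, relaxed molecules of the two sides, in electronic energy at ωB97M-V/def2-TZVP//B3LYP-D3(BJ)/def2-SVP in the gas phase.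

Back to the geometry of the saddle point, one bond at a time. The optimised structure has a C5-C3 distance of 2.31 Å at the transition state. The forecast of 2.20 Å for C5-C3 is 0.11 Å shorter than the calculated value and counts as a hit. The other new bond stands at a C8-C4 distance of 2.66 Å. The forecast of 2.45 Å for C8-C4 is 0.21 Å shorter than the calculated value.

For scale, the path ends with a C5-C3 distance of 1.50 Å at the product end of the path and a C8-C4 distance of 1.52 Å.

Now how far the bonds have come. Bond orders are Wiberg bond orders in the IAO basis and charges are IAO charges, at B3LYP-D3(BJ)/def2-SVP. The two new bonds show C8-C4 with a bond order of 0.16 at the transition state and C5-C3 with a bond order of 0.27. Inside partner A the calculation has C8-N2 with a bond order of 1.28 and N2-C5 with a bond order of 1.32. Partner B shows C4-C3 with a bond order of 2.59.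

As for the motion along the saddle point, C5-C3 makes up 74% of the stretching of the two forming bonds in the imaginary mode, and C8-C4 makes up 26% of the stretching of the two forming bonds in the imaginary mode.

In terms of progress, C8-C4 has made 15% of its change in bond order at the transition state, and C5-C3 has made 25% of its change in bond order. On average the two forming bonds stand at 20% of their change in bond order. The blind forecast that the transition state would be early holds: the transition state is early.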